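Question: in the step `C(/[CH:2]=[CH:1]/c1c(OC)c2c(c(OC)c1)occ2)(=O)c1[nH]ccc1.C1[CH:7]=[CH:6][CH:3]=[CH:9]1>>c1(OC)c2ccoc2c(OC)cc1[C@@H:1]1[C@H:2]([C@@H:7]2C[C@H:9]1[CH:3]=[CH:6]2)C(c1[nH]ccc1)=O`, which bonds change, what does the transition state look like, and how high does the barrier lie?

C1-C9 and C2-C7 have to form, and no bond breaks. C1-C2, C9-C3 and C6-C7 each drop to a single bond, and C3-C6 rises to a double bond. The reaction is a Diels-Alder reaction.

Next come the groups on the reacting atoms. C1 carries the fused ring system of the substrate, which bears two methoxy groups. C2 carries a carbonyl group, and the carbonyl carbon is bonded to a pyrrole ring. C9 and C7 are the terminal carbons of the diene unit of the cyclopentadiene, and a methylene carbon links them. In the product, that methylene carbon bridges C9 and C7. The neural network potential OrbMol v2 gave both geometries and energies. The potential imitates ωB97M-V with def2-TZVPD. A small network trained on similar steps at the potential's target DFT level corrected both geometries and energies.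

The two alkene carbons carry different groups. Are C1-C9 and C2-C7 equally long at the transition state? C2-C7 at the saddle point, 2.29 Å, is longer than C1-C9, 2.09 Å.

In this answer, GFN2-xTB supplied charges and Wiberg bond orders. How far have the bonds changed at the saddle point? The new bonds show a C1-C9 bond order of 0.39 at the transition state and a C2-C7 bond order of 0.27. The alkene bond of the substrate has a C1-C2 bond order of 1.39. In the diene unit, the same structure has a C9-C3 bond order of 1.42, a C3-C6 bond order of 1.41 and a C6-C7 bond order of 1.47.

Which of the two partners gives electrons? The cyclopentadiene has given up electron density at the transition state, and the substrate has taken up electron density at the saddle point.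

The energies remain: how high does the barrier lie, and where does the step end? Gas-phase electronic energy is meant, counted from the separate molecules. The calculation returns a 12.4 kcal/mol barrier. For the step as a whole, the computed figure is a -25.2 kcal/mol reaction energy between the separate, relaxed molecules of both sides. The barrier is that of one initial conformer. The carbonyl group on the alkene lies under the diene (endo), and the other approach is not told here.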